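Let us put both molecules on the board: the diene `C/[CH:6]=[CH:2]\[CH:9]=[CH2:1]` and the dienophile `COC(OC)[CH:5]=[O:7]`. Read the labels slowly. C6 carries the methyl group, C1 is the methylene end of the diene, and C5 carries the dimethoxymethyl group beside its double bond to O7. Each end of the diene can meet each end of the dienophile, and there is our fork. One pairing joins C6 to C5 and C1 to O7, the ortho pairing, drawn here as `C/[CH:6]=[CH:2]\[CH:9]=[CH2:1].COC(OC)[CH:5]=[O:7]>>COC(OC)[C@H:5]1[C@@H:6](C)[CH:2]=[CH:9][CH2:1][O:7]1`. The other joins C1 to C5 and C6 to O7, the meta pairing, drawn as `C/[CH:6]=[CH:2]\[CH:9]=[CH2:1].COC(OC)[CH:5]=[O:7]>>COC(OC)[C@@H:5]1[CH2:1][CH:9]=[CH:2][C@@H:6](C)[O:7]1`. Each pairing then goes by two names, endo and exo, with identical bonds forming under both names. That gives us four paths from one pair of molecules: exo ortho, endo meta, exo meta and endo ortho. On each of them two bonds form and a ring of six atoms closes. C5-O7, C1-C9 and C2-C6 drop to single bonds, and C2-C9 rises to a double bond.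

So what do we want to know? How long are the two new bonds at each transition state? How high is each barrier? Can we name one path ahead of the rest? And where do the transition states differ?

Take the exo ortho path, with C6-C5 and C1-O7 as its new bonds. The optimised structure has 2.06 Å for C6-C5 and 2.06 Å for C1-O7 at the transition state of the exo ortho path. Before any height goes on the board, we fix one convention: unless the sentence names something else, read every energy as electronic energy at ωB97M-V/def2-TZVP on geometries from B3LYP-D3(BJ)/def2-SVP in the gas phase and every barrier as measured from the separated molecules. In the calculation this path has a 28.3 kcal/mol barrier in electronic energy above the separated molecules at ωB97M-V/def2-TZVP//B3LYP-D3(BJ)/def2-SVP in the gas phase on the exo ortho path.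

Now swap the pairing and the name, and C1-C5 and C6-O7 are the new bonds. The optimised structure has 2.06 Å for C1-C5 and 2.09 Å for C6-O7 at the transition state of the endo meta path. We write beside it a 25.1 kcal/mol barrier in electronic energy above the separated molecules at ωB97M-V/def2-TZVP//B3LYP-D3(BJ)/def2-SVP in the gas phase on the endo meta path.

Keep that pairing and change the name. Here the new bonds stand at 2.08 Å for C1-C5 and 2.09 Å for C6-O7 at the transition state of the exo meta path. This path shows a 26.5 kcal/mol barrier in electronic energy above the separated molecules at ωB97M-V/def2-TZVP//B3LYP-D3(BJ)/def2-SVP in the gas phase on the exo meta path.

The fourth path returns to the ortho pairing. Its new bonds stand at 2.03 Å for C6-C5 and 2.05 Å for C1-O7 at the transition state of the endo ortho path. The calculation assigns it a 26.0 kcal/mol barrier in electronic energy above the separated molecules at ωB97M-V/def2-TZVP//B3LYP-D3(BJ)/def2-SVP in the gas phase on the endo ortho path.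

Let us set the two endo paths side by side: the barrier in electronic energy above the separated molecules at ωB97M-V/def2-TZVP//B3LYP-D3(BJ)/def2-SVP in the gas phase of the endo ortho path and that of the endo meta path lie 0.9 kcal/mol apart, which counts as about the same. On that comparison, the endo meta path and the endo ortho path lie too close to name a winner. Next we pair each endo path with its exo partner. Within the meta pairing, the barrier in electronic energy above the separated molecules at ωB97M-V/def2-TZVP//B3LYP-D3(BJ)/def2-SVP in the gas phase on the exo meta path, 26.5 kcal/mol, is higher than that on the endo meta path, 25.1 kcal/mol. Within the ortho pairing, the barrier in electronic energy above the separated molecules at ωB97M-V/def2-TZVP//B3LYP-D3(BJ)/def2-SVP in the gas phase on the endo ortho path, 26.0 kcal/mol, is lower than that on the exo ortho path, 28.3 kcal/mol. Across the four paths we have a range of 3.2 kcal/mol between the lowest and the highest value of the barrier in electronic energy above the separated molecules at ωB97M-V/def2-TZVP//B3LYP-D3(BJ)/def2-SVP in the gas phase in the series.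

Now for the transition states themselves, and a word on terms: the charges are IAO charges and the bond orders are of Wiberg's kind, in the IAO basis, at B3LYP-D3(BJ)/def2-SVP. Where does each one stand along its path? The transition state of the endo meta path is early, and the transition state of the exo meta path is early. The transition state of the exo ortho path is central, and the transition state of the endo ortho path is central.

What charge do the two ends of the diene carry? We read a charge of -0.29 e on C1 at the transition state of the endo meta path and a charge of 0.03 e on C6. Its exo partner shows a charge of -0.29 e on C1 at the transition state of the exo meta path and a charge of 0.03 e on C6. Over on the ortho pairing we read a charge of -0.13 e on C1 at the transition state of the endo ortho path and a charge of -0.13 e on C6. The remaining path shows a charge of -0.13 e on C1 at the transition state of the exo ortho path and a charge of -0.14 e on C6.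

One last look at the rings as drawn. In the meta products O7 stands between C5 and C6, and in the ortho products it stands between C5 and C1. Now the reaction energies: in rising order of the reaction energy in electronic energy between the separate, relaxed molecules of the two sides at ωB97M-V/def2-TZVP//B3LYP-D3(BJ)/def2-SVP in the gas phase: the endo meta path, -33.6 kcal/mol, and the exo meta path, -33.5 kcal/mol, about the same; the endo ortho path, -31.1 kcal/mol, and the exo ortho path, -30.5 kcal/mol, about the same.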